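Methyl member: `C[CH:1]=[N+:3]=[N-:9].CC[C:4]#[C:5]C>>CC[C:4]1=[C:5](C)[N:9]=[N:3][C@H:1]1C`

Hydrogen member: `[CH2:1]=[N+:3]=[N-:9].CC[C:4]#[C:5]C>>CC[C:4]1=[C:5](C)[N:9]=[N:3][CH2:1]1`

The pair shown is made of two reactions of a single class: each time, from left to right as drawn, a 1,3-dipolar cycloaddition of a diazo compound to an alkyne.

The methyl member carries a methyl group on C1 where the hydrogen member carries a hydrogen atom; that is the single change between the two structures. On the left-hand side of each reaction stand two molecules: the diazo compound, with the chain C1, N3, N9, and the alkyne, whose triple bond joins C4 and C5. On the right-hand side stands one molecule, with a ring of five atoms: C1, N3, N9, C5 and C4. The right-hand side has two bonds that the left-hand side has not: C1-C4 and N9-C5. C1-N3 drops to a single bond, and C4-C5 is a double bond in place of the triple bond. The formal charges on N3 and N9 are gone. The changed group sits on C1, an atom whose bonds change, on both sides of each reaction; on the right-hand side C1 is the ring carbon between N3 and C4.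

What is compared throughout is the electronic reaction energy in the gas phase; both reaction energies are defined alike: the difference between the separate, relaxed molecules of the two sides, with the left-hand side subtracted; reaction energies are ranked with their signs, the more negative being the lower, and not ranked at 1.0 kcal/mol or less apart; the structures of reactants and products were optimised once, at B3LYP-D3(BJ)/def2-SVP, and both levels use them. The methyl member has a reaction energy of -47.3 kcal/mol at B3LYP/def2-SVP, the hydrogen member one of -47.0 kcal/mol: a difference of 0.3 kcal/mol, too close to call. At B3LYP-D3(BJ)/def2-SVP, -54.9 kcal/mol is computed as the reaction energy of the methyl member, -53.1 kcal/mol as that of the hydrogen member, so that the methyl member lies 1.8 kcal/mol lower. Run the hydrogen member's reaction forwards and the methyl member's backwards, on paper: the energy of that exchange is the hydrogen member's reaction energy less the methyl member's. The methyl member's reaction energy shifts by -7.6 kcal/mol between B3LYP/def2-SVP and B3LYP-D3(BJ)/def2-SVP; the hydrogen member's shifts by -6.1 kcal/mol; the difference between the two changes by 1.5 kcal/mol, from +0.3 kcal/mol to +1.8 kcal/mol. The count for this class covers 566 pairs built from 491 reactions: the median sizes are 6.8 kcal/mol for the shift of a reaction energy and 0.8 kcal/mol for the change of a difference; in eight pairs out of ten the change stays at 1.6 kcal/mol or less; a lower member can be named at B3LYP/def2-SVP in 415 pairs: at B3LYP-D3(BJ)/def2-SVP the same member is lower in 372, the other in 7, and the call is too close in 36; the pairs counted for the class include this pair. In the case of one more pair from this class, the difference at B3LYP/def2-SVP serves as the estimate at B3LYP-D3(BJ)/def2-SVP, to within 1.6 kcal/mol eight times out of ten; of the 415 ranked pairs the ranking survives in 372; single reaction energies are shifted at least twice as much, 6.8 kcal/mol against 0.8 kcal/mol in the median; the accuracy of either level is not what these counts test. This pair: a change of 1.5 kcal/mol in the difference, within the 1.6 kcal/mol that covers eight pairs in ten; at B3LYP/def2-SVP no lower member can be named, while at B3LYP-D3(BJ)/def2-SVP the methyl member lies lower.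

How often such an estimate holds was counted on some computed cases of the class; for further cases it may hold less often.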